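Notes to self on the two ring closures of `[CH2:10]=[C:2]([OH:4])O/[C:5](C)=[CH:1]/[NH2:9]`. The place to look is the ring of reacting atoms, and the two channels differ in it. In channel 1 the reacting atoms at the transition state form a ring of four: C2, C5, C1 and O4. In channel 2 they form a ring of six: C10, C2, C5, C1, N9 and H9.

Channel 1, written out with labels, is `C=[C:2](O/[C:5](C)=[CH:1]/N)[OH:4]>>C=[C:2]1O[C:5]1(C)[CH:1](N)[OH:4]`. C2-C5 forms and closes the three-membered ring with the bridging oxygen. C2-O4 breaks and C1-O4 forms, which puts the hydroxyl group on the carbon that carries the amino group. C5-C1 drops to a single bond. The methylene group on C2 is drawn double-bonded on both sides.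

Channel 2 is `C/[C:5](O[C:2](O)=[CH2:10])=[CH:1]\[NH2:9]>>[H]/[N:9]=[CH:1]/[C:5]1(C)O[C:2]1(O)[CH3:10]`. The same C2-C5 bond forms, and the same kind of three-membered ring results. Here the hydroxyl group remains on C2. N9-H9 breaks and C10-H9 forms, which turns the methylene group into a methyl group. C2-C10 drops to a single bond, C5-C1 drops to a single bond, and N9-C1 rises to a double bond.

Both channels share the carbon-carbon ring closure; the fork is in what is handed over, a hydroxyl group or a hydrogen. Questions to keep open: how far has the shared bond come at each saddle point? How far has the group being handed over come? How high is each barrier?

A word on the yardstick: the bond orders are of Wiberg's kind, in the IAO basis, at B3LYP-D3(BJ)/def2-SVP on the data set's geometries.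

Channel 1 geometry. The optimised saddle point has 1.54 Å for C2-C5 and 1.98 Å for C1-O4 and 1.74 Å for C2-O4 at the transition state of channel 1. For the two bonds to the hydroxyl oxygen, C1-O4 at the transition state of channel 1, 1.98 Å, is longer than C2-O4, 1.74 Å. On the shares of change: C2-C5 has made 78% of its change in bond order at the transition state of channel 1. For the hydroxyl group, C2-O4 has made 52% of its change in bond order, and C1-O4 has made 41% of its change in bond order. Setting the ring closure beside each of these: at the transition state of channel 1, C2-C5 is further along than C2-O4, and at the transition state of channel 1, C1-O4 is less advanced than C2-C5. As a whole, the transition state of channel 1 is central.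

Channel 2 geometry. Its saddle point shows 1.85 Å for C10-H9 and 1.64 Å for C2-C5 and 1.11 Å for N9-H9 at the transition state of channel 2. For the ring closure, C2-C5 has made 70% of its change in bond order. For the hydrogen, N9-H9 has made 23% of its change in bond order, and C10-H9 has made 22% of its change in bond order. Ring closure against hydrogen hand-over: at the transition state of channel 2, N9-H9 is less advanced than C2-C5, and C2-C5 is further along than C10-H9 at the transition state of channel 2. As a whole, the transition state of channel 2 is early.

Now the energies, and the convention for them: what follows is electronic energy at B3LYP-D3/TZVP in the gas phase wherever nothing else is named, with each barrier counted from the reactant as the data set optimised it on its own. The energies are the RGD1 data set's own, at B3LYP-D3/TZVP; the set assigned each saddle point to its reaction with a trained classifier and reports no path followed from any of them at a DFT level; bond orders and charges are ours, at B3LYP-D3(BJ)/def2-SVP on the data set's geometries.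

How do the two product sides compare? In the calculation, the reaction energy in electronic energy at B3LYP-D3/TZVP in the gas phase (between the molecules of the two sides, each as the data set optimised it on its own) on channel 1, 10.8 kcal/mol, is higher than that on channel 2, -0.6 kcal/mol.

And the barriers? Computed for the pair, going from channel 1 to channel 2 lowers the barrier in electronic energy at B3LYP-D3/TZVP in the gas phase (above the reactant as the data set optimised it on its own) by 12.0 kcal/mol, from 73.2 kcal/mol to 61.2 kcal/mol.

One caution for later use of these notes. No winner is named among these channels: the data set holds further channels from this reactant that are not told here.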